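`C=[C:6]([O:1]N)/[CH:9]=[C:3](\C)O`

The ring of atoms in which the bonds change holds four atoms at the saddle point, O1, C3, C9 and C6, and the step is drawn as `C=[C:6]([O:1]N)/[CH:9]=[C:3](\C)O>>C=[C:6]=[CH:9][C:3](C)(O)[O:1]N`. What changes in this step is this: a carbon-oxygen bond forms, a carbon-oxygen bond breaks, a carbon-carbon single bond becomes a double bond and a carbon-carbon double bond becomes a single bond; the class of this step holds steps that start from one molecule, taken from two public data sets and computed anew, that share one pattern of such changes with it. Of a structure only the changing bonds, and which of them have an atom in common, decide on membership; 10 non-hydrogen atoms is the largest member's size. The reactant is an open-chain conjugated diene, and neither molecule as drawn contains a ring. A methylene carbon is double-bonded to C6, C6 is single-bonded to C9, and C9, which bears one hydrogen, is double-bonded to C3. C6 also bears O1, and O1 is single-bonded to the nitrogen of an amino group. C3 carries a methyl group and a hydroxyl group. C9 stands between the two carbons that O1 meets in this step: O1 is joined to C6 in the reactant and to C3 in the product, and these two carbons are linked through C9 alone. C6-O1 breaks and C3-O1 forms. C3-C9 drops to a single bond, and C6-C9 rises to a double bond. The product is an allene, in which C6 bears two double bonds, one to the methylene carbon and one to C9, and no oxygen. C3 is now a saturated carbon with four different substituents: C9, the methyl group, the hydroxyl group and O1. Two oxygen atoms now share this one carbon, and the drawing assigns no configuration to it. B3LYP-D3(BJ)/def2-SVP for energies, geometries and harmonic frequencies alike, an ideal gas at 298.15 K and 1 atm; in this class one molecule passes through the saddle point, and barriers count from the minimum at the reactant end of the path. A free energy of activation holds more than the electronic barrier: the changes in zero-point energy and thermal enthalpy, and the entropy change times minus the temperature. For this step the calculation gives 58.1 kcal/mol in electronic energy and 55.9 kcal/mol in free energy: its correction is -2.2 kcal/mol. Counted over 284 of the class's steps, the correction has a median of -2.2 kcal/mol; the middle four fifths reach from -3.3 kcal/mol to -0.7 kcal/mol; the step told here lies inside that range. An estimate for a further step of the class: its electronic barrier with 2.2 kcal/mol taken off, give or take 1.5 kcal/mol; at least four counted steps in five bear that out. Here: 55.9 kcal/mol with the median correction, 55.9 kcal/mol by the calculation: 0.0 kcal/mol apart, inside the margin.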